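Which bonds have to be made and broken in `c1c[cH:3][n:6][n:8][cH:4]1.CC(C)[C:2]#[CH:5]>>CC(C)[c:2]1[cH:3]cc[cH:4][cH:5]1.[N:8]#[N:6]`?

The bonds to make are C4-C5 and C3-C2, and the bonds to break are C4-N8 and N6-C3.

The step drawn here, read from left to right, is a Diels-Alder reaction of a triazine or pyridazine with an alkyne in which dinitrogen leaves in the same kinetic step.

From the saddle point the path followed at this level leads down to the aromatic ring and dinitrogen and passes the bicyclic adduct's geometry without stopping at a minimum.

Now take the molecules one at a time. Pyridazine is a six-membered ring of four carbons and two neighbouring nitrogens. In that ring, C3 is bonded to N6, C4 is bonded to N8, and N6 is bonded to N8. C3 and C4 each carry one hydrogen. Its partner is an alkyne, with C2 and C5 as the two carbons of the triple bond. The isopropyl group stands on C2, and a hydrogen stands on C5. On the product side, N8 and N6 are the two atoms of dinitrogen, joined by a triple bond. The other product is isopropylbenzene, an all-carbon six-membered ring. In it, C2 bears the isopropyl group and has C3 and C5 as its ring neighbours. C3 and C4 are linked through the two unlabelled carbons of the former pyridazine.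

Each reaction energy is taken between the separate, relaxed molecules of the two sides; one set of geometries, optimised at B3LYP-D3(BJ)/def2-SVP, serves both levels; electronic energies in the gas phase are used throughout.

For this step the calculation gives a reaction energy of -93.9 kcal/mol at B3LYP/def2-SVP and of -97.5 kcal/mol at B3LYP-D3(BJ)/def2-SVP, a shift of -3.6 kcal/mol.

For this class (156 counted steps), the median shift is -3.9 kcal/mol, with eight of ten between -5.6 kcal/mol and -2.8 kcal/mol; among those counted, this step lies inside that span.

On a further step of the class, its reaction energy at B3LYP/def2-SVP less 3.9 kcal/mol stands for the one at B3LYP-D3(BJ)/def2-SVP, with a margin of 1.7 kcal/mol (how far the span above reaches from its median); the margin tells how well the one level can stand in for the other in this class, not how accurate either is.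

Applied to this step, the rule turns -93.9 kcal/mol into -97.8 kcal/mol (less 3.9 kcal/mol), against -97.5 kcal/mol at B3LYP-D3(BJ)/def2-SVP, 0.3 kcal/mol away, inside the margin.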